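In the reaction as drawn, `C/[N:8]=[CH:1]/[CH:7]=[CH:2]\[O:5][C:6](=O)c1ccncc1>>C[N:8](/[CH:1]=[CH:7]\[CH:2]=[O:5])[C:6](=O)c1ccncc1`, the acyl carbon C6 carries a carbonyl oxygen and a pyridine ring, and it sits on O5 at the left and on N8 at the right. On the left, O5 is joined to C2 of a chain that runs through C7 and C1 to the imine nitrogen N8, and N8 bears a methyl group. On the right, N8 holds the methyl group, C1 and C6, while O5 is the oxygen of an aldehyde group at C2. Reading across the arrow, N8-C6 forms and O5-C6 breaks. C1-C7 and C2-O5 each rise to a double bond, and N8-C1 and C7-C2 each drop to a single bond.

As drawn, from left to right, this step is a 1,5-shift of an acyl group from oxygen to nitrogen.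

How high is the saddle point between these two structures? Which kind of energy does a quoted height refer to, and what happens to that height when the method or the surroundings change? Before any height can be quoted, the terms need fixing: the level is ωB97M-V/def2-TZVP//B3LYP-D3(BJ)/def2-SVP in the gas phase and the energies are given in electronic energy, unless something else is named; a barrier is counted from the reactant at its lowest located minimum. The passage of C6 from O5 to N8 costs a barrier in electronic energy above the reactant at its lowest located minimum at ωB97M-V/def2-TZVP//B3LYP-D3(BJ)/def2-SVP in the gas phase that comes to 13.0 kcal/mol.

The bare electronic energy is only the starting kind. Zero-point vibration enters next and brings a barrier in electronic energy with zero-point energy above the reactant at its lowest located minimum at ωB97M-V/def2-TZVP//B3LYP-D3(BJ)/def2-SVP in the gas phase that comes to 12.8 kcal/mol. Enthalpy, the next kind along, places the step at a barrier in enthalpy above the reactant at its lowest located minimum at ωB97M-V/def2-TZVP//B3LYP-D3(BJ)/def2-SVP in the gas phase that comes to 12.1 kcal/mol. The free energy of activation is the Gibbs energy of the saddle point, with its vibrational, rotational and translational terms, minus that of the reactant minimum. For this saddle point the calculation reports a barrier in free energy (harmonic, 1 atm) above the reactant at its lowest located minimum at ωB97M-V/def2-TZVP//B3LYP-D3(BJ)/def2-SVP in the gas phase that comes to 14.8 kcal/mol. With the low modes treated after Grimme, the figure becomes a barrier in free energy (low modes after Grimme, 1 atm) above the reactant at its lowest located minimum at ωB97M-V/def2-TZVP//B3LYP-D3(BJ)/def2-SVP in the gas phase that comes to 14.2 kcal/mol. The last variation of this kind is the standard state, which brings a barrier in free energy (harmonic, 1 M) above the reactant at its lowest located minimum at ωB97M-V/def2-TZVP//B3LYP-D3(BJ)/def2-SVP in the gas phase that comes to 14.8 kcal/mol and a barrier in free energy (low modes after Grimme, 1 M) above the reactant at its lowest located minimum at ωB97M-V/def2-TZVP//B3LYP-D3(BJ)/def2-SVP in the gas phase that comes to 14.2 kcal/mol.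

The next question is how the barrier depends on the method, with the structures left as they are. On the geometries optimised at B3LYP-D3(BJ)/def2-SVP, the saddle point's and those of the minima on both sides, the barrier in electronic energy above the reactant at its lowest located minimum in the gas phase comes to 11.4 kcal/mol at B3LYP-D3(BJ)/def2-SVP, 17.4 kcal/mol at B3LYP/6-31G(d), 12.8 kcal/mol at B3LYP-D3(BJ)/6-31G(d), 9.7 kcal/mol at PBE0-D3(BJ)/def2-SVP and 13.0 kcal/mol at ωB97M-V/def2-TZVP. For the first of the alternatives, set against B3LYP-D3(BJ)/def2-SVP, B3LYP/6-31G(d)//B3LYP-D3(BJ)/def2-SVP raises the barrier, counted from the reactant at its lowest located minimum, by 6.0 kcal/mol, both in electronic energy in the gas phase. For the second, set against B3LYP-D3(BJ)/def2-SVP, B3LYP-D3(BJ)/6-31G(d)//B3LYP-D3(BJ)/def2-SVP raises the barrier, counted from the reactant at its lowest located minimum, by 1.4 kcal/mol, both in electronic energy in the gas phase. For the third, set against B3LYP-D3(BJ)/def2-SVP, PBE0-D3(BJ)/def2-SVP//B3LYP-D3(BJ)/def2-SVP lowers the barrier, counted from the reactant at its lowest located minimum, by 1.7 kcal/mol, both in electronic energy in the gas phase.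

The surroundings come last, and two solvents enter, each through two continuum models. For the first solvent, going from the gas phase to a conductor-like polarizable continuum model of acetonitrile at B3LYP-D3(BJ)/def2-SVP, in electronic energy, lowers the barrier, counted from the reactant at its lowest located minimum, by 2.9 kcal/mol, and going from the gas phase to the SMD (solvation model based on density) continuum model of acetonitrile at B3LYP-D3(BJ)/def2-SVP, in electronic energy, lowers the barrier, counted from the reactant at its lowest located minimum, by 3.1 kcal/mol. For the second, going from the gas phase to a conductor-like polarizable continuum model of toluene at B3LYP-D3(BJ)/def2-SVP, in electronic energy, lowers the barrier, counted from the reactant at its lowest located minimum, by 1.5 kcal/mol, and going from the gas phase to the SMD (solvation model based on density) continuum model of toluene at B3LYP-D3(BJ)/def2-SVP, in electronic energy, lowers the barrier, counted from the reactant at its lowest located minimum, by 2.0 kcal/mol.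

There remains the far side of the saddle point, where the acyl group rests on N8. The path closes with a reaction energy of -5.6 kcal/mol in electronic energy between the minima at the two ends of the path at B3LYP-D3(BJ)/def2-SVP in the gas phase. The step ends with a reaction energy of -4.1 kcal/mol in electronic energy between the minima at the two ends of the path at ωB97M-V/def2-TZVP//B3LYP-D3(BJ)/def2-SVP in the gas phase.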